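`COC(=O)c1ccc([N:4]([SiH3:6])[C:3](C)=[O:5])cc1`

A: N4 carries three groups: the silyl group with Si6, a benzene ring with a methyl ester across from it, and C3, which also bears a methyl group and O5. The step as drawn: `COC(=O)c1ccc([N:4]([SiH3:6])[C:3](C)=[O:5])cc1>>COC(=O)c1ccc(/[N:4]=[C:3](\C)[O:5][SiH3:6])cc1`.

B: Which bonds change on the way across?

A: Si6-O5 forms and Si6-N4 breaks. N4-C3 rises to a double bond, and C3-O5 drops to a single bond.

B: And what stays as it is?

A: The ring and the ester group hold no reacting atom, and the methyl group stays on C3. N4 and O5 are each bonded to C3 on both sides of the arrow. The step drawn here, read from left to right, is a 1,3-shift of a silyl group from nitrogen to oxygen.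

B: Where does the geometry come from?

A: The saddle point and the minima on both sides were optimised at B3LYP-D3(BJ)/def2-SVP. Every other level here is a single point on those geometries.

B: How high is the barrier for carrying Si6 across? And how far does that number differ from level to level?

A: The level is B3LYP-D3(BJ)/def2-SVP in the gas phase and the energies are given in electronic energy, unless something else is named; a barrier is counted from the reactant at its lowest located minimum. Take the shifts one level at a time. Set against B3LYP-D3(BJ)/def2-SVP, M06-2X/6-31G(d)//B3LYP-D3(BJ)/def2-SVP lowers the barrier, counted from the reactant at its lowest located minimum, by 1.1 kcal/mol, both in electronic energy in the gas phase.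

B: And the next level?

A: Set against B3LYP-D3(BJ)/def2-SVP, PBE0-D3(BJ)/def2-SVP//B3LYP-D3(BJ)/def2-SVP lowers the barrier, counted from the reactant at its lowest located minimum, by 1.6 kcal/mol, both in electronic energy in the gas phase.

B: What about the third?

A: Set against B3LYP-D3(BJ)/def2-SVP, ωB97X-D/6-311+G(d,p)//B3LYP-D3(BJ)/def2-SVP raises the barrier, counted from the reactant at its lowest located minimum, by 1.8 kcal/mol, both in electronic energy in the gas phase.

B: What are the barriers themselves, level by level?

A: On the geometries optimised at B3LYP-D3(BJ)/def2-SVP, the saddle point's and those of the minima on both sides, the barrier in electronic energy above the reactant at its lowest located minimum in the gas phase comes to 11.7 kcal/mol at B3LYP-D3(BJ)/def2-SVP, 10.7 kcal/mol at M06-2X/6-31G(d), 10.2 kcal/mol at PBE0-D3(BJ)/def2-SVP and 13.5 kcal/mol at ωB97X-D/6-311+G(d,p).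

B: What lies between the two sides once both have relaxed?

A: For the silyl group on oxygen against the silyl group on nitrogen, the calculation has a 1.9 kcal/mol reaction energy in electronic energy between the separate, relaxed molecules of the two sides at B3LYP-D3(BJ)/def2-SVP in the gas phase, and beside it stands a 0.2 kcal/mol reaction energy in electronic energy between the separate, relaxed molecules of the two sides at M06-2X/6-31G(d)//B3LYP-D3(BJ)/def2-SVP in the gas phase. The remaining two levels give a 2.8 kcal/mol reaction energy in electronic energy between the separate, relaxed molecules of the two sides at PBE0-D3(BJ)/def2-SVP//B3LYP-D3(BJ)/def2-SVP in the gas phase and a 3.6 kcal/mol reaction energy in electronic energy between the separate, relaxed molecules of the two sides at ωB97X-D/6-311+G(d,p)//B3LYP-D3(BJ)/def2-SVP in the gas phase.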